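The bonds of this step change in a ring of six reacting atoms at the saddle point, and what has to be known to begin with is where those atoms sit in `C[Si](C)(C)O[C:2]1=[CH:3][CH:9]=[CH:6]C1.N#C[C:5]#[CH:4]>>C[Si](C)(C)O[C@:2]12C[C@H:6]([CH:9]=[CH:3]1)[C:5](C#N)=[CH:4]2`. Read around the ring, they are C2, C3, C9, C6, C5 and C4. The step drawn here, read from left to right, is a Diels-Alder reaction with an alkyne as the dienophile.

On the left, C2, C3, C9 and C6 belong to a five-membered carbon ring, and C2 carries the trimethylsilyloxy group. C5 and C4 are the alkyne carbons of the second molecule, and C5 carries the cyano group. What has to change? C2-C4 forms and C6-C5 forms. C3-C9 rises to a double bond. C2-C3 drops to a single bond, and C9-C6 drops to a single bond. C4-C5 is triple on the left and double on the right.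

Two questions stay open. How high does the saddle point stand above the two molecules? And how much does that number depend on the level of theory? A careful reader asks next where the structures came from. The saddle point and the minima on both sides were optimised at B3LYP-D3(BJ)/def2-SVP, and every other level below is a single point on those structures. The level is B3LYP-D3(BJ)/def2-SVP in the gas phase, the energies are given in electronic energy and a barrier is counted from the separated molecules, unless something else is named.

The opening answer is a 9.5 kcal/mol barrier above the separated molecules, in electronic energy at B3LYP-D3(BJ)/def2-SVP in the gas phase. Can that number stand alone? A single point on the same structures brings a 7.0 kcal/mol barrier above the separated molecules, in electronic energy at PBE0-D3(BJ)/def2-SVP//B3LYP-D3(BJ)/def2-SVP in the gas phase. A further one brings a 14.8 kcal/mol barrier above the separated molecules, in electronic energy at M06-2X/def2-TZVP//B3LYP-D3(BJ)/def2-SVP in the gas phase. The remaining one comes out as a 15.0 kcal/mol barrier above the separated molecules, in electronic energy at ωB97X-D/6-311+G(d,p)//B3LYP-D3(BJ)/def2-SVP in the gas phase.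

What about the energy of the whole step? Its starting figure is a reaction energy of -35.8 kcal/mol between the separate, relaxed molecules of the two sides, in electronic energy at B3LYP-D3(BJ)/def2-SVP in the gas phase. The same check then brings a reaction energy of -45.7 kcal/mol between the separate, relaxed molecules of the two sides, in electronic energy at PBE0-D3(BJ)/def2-SVP//B3LYP-D3(BJ)/def2-SVP in the gas phase. Next comes a reaction energy of -34.2 kcal/mol between the separate, relaxed molecules of the two sides, in electronic energy at M06-2X/def2-TZVP//B3LYP-D3(BJ)/def2-SVP in the gas phase. The remaining figure is a reaction energy of -38.5 kcal/mol between the separate, relaxed molecules of the two sides, in electronic energy at ωB97X-D/6-311+G(d,p)//B3LYP-D3(BJ)/def2-SVP in the gas phase.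

How large is each difference in the barrier, stated exactly? Going from B3LYP-D3(BJ)/def2-SVP to PBE0-D3(BJ)/def2-SVP//B3LYP-D3(BJ)/def2-SVP, in electronic energy in the gas phase, lowers the barrier, counted from the separated molecules, by 2.5 kcal/mol. In the second case, going from B3LYP-D3(BJ)/def2-SVP to M06-2X/def2-TZVP//B3LYP-D3(BJ)/def2-SVP, in electronic energy in the gas phase, raises the barrier, counted from the separated molecules, by 5.3 kcal/mol. In the third, going from B3LYP-D3(BJ)/def2-SVP to ωB97X-D/6-311+G(d,p)//B3LYP-D3(BJ)/def2-SVP, in electronic energy in the gas phase, raises the barrier, counted from the separated molecules, by 5.5 kcal/mol.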